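Dimethoxymethyl member: `COC(OC)[C@H:1]([CH:6]=[CH2:7])[N+:4](C)(C)[O-:9]>>COC(OC)/[CH:1]=[CH:6]/[CH2:7][O:9][N:4](C)C`

Phenyl member: `C[N+:4](C)([C@@H:1](c1ccccc1)[CH:6]=[CH2:7])[O-:9]>>C[N:4](C)[O:9][CH2:7]/[CH:6]=[CH:1]/c1ccccc1`

Read from left to right, both reactions drawn here are of one class: each is a [2,3]-Meisenheimer rearrangement of an allylic amine oxide.

The single change between the two drawings is the group on C1: in the dimethoxymethyl member it is an open-chain carbon bearing two methoxy groups and a hydrogen, and in the phenyl member it is a benzene ring joined through one ring carbon. The rest of the skeleton is the same, so these notes cover both at once. Each reactant is an amine oxide: N4 carries a formal plus charge and is bonded to two methyl groups, to C1 and to O9, which carries the formal minus charge. C1 is a stereocentre with one hydrogen, and it is also bonded to the vinyl carbon C6, which is double-bonded to the terminal methylene C7. In the same step, C7-O9 forms and C1-N4 breaks, while C6-C1 rises to a double bond and C7-C6 drops to a single bond. Note for later: the changed group stands directly on C1, an atom with a bond that breaks. Each product is neutral and open-chain: a dimethylamino nitrogen N4 still bonded to O9, O9 on the methylene C7, and a trans alkene between C6 and C1, with the changed group on C1.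

No lower barrier is named where the two lie within 1.0 kcal/mol; both members' barriers are counted from the reactant at its lowest located minimum; the kind of energy and the medium stay the same throughout: electronic energy, in the gas phase; the geometries come from B3LYP-D3(BJ)/def2-SVP for both levels.

The dimethoxymethyl member's barrier stands at 9.5 kcal/mol and the phenyl member's at 6.1 kcal/mol at B3LYP/def2-SVP; between the two lies a gap of 3.4 kcal/mol, the phenyl member being the lower.

At B3LYP-D3(BJ)/def2-SVP one finds a barrier of 8.9 kcal/mol for the dimethoxymethyl member and of 6.0 kcal/mol for the phenyl member; between the two lies a gap of 2.9 kcal/mol, the phenyl member being the lower.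

Going from B3LYP/def2-SVP to B3LYP-D3(BJ)/def2-SVP, the barrier of the dimethoxymethyl member moves by -0.6 kcal/mol, that of the phenyl member by -0.1 kcal/mol; the gap between the two, counted as the phenyl member's barrier less the dimethoxymethyl member's, changes from -3.4 kcal/mol to -2.9 kcal/mol, by 0.5 kcal/mol.

For the 68 pairs counted in this class, which 48 reactions make up, the same change of level moves a barrier by 0.7 kcal/mol in the median and a pair's gap by 0.4 kcal/mol, sizes without sign; eight of ten gaps move by 0.6 kcal/mol or less; where the gap is called at B3LYP/def2-SVP, in 39 pairs, the order holds at B3LYP-D3(BJ)/def2-SVP in 33, turns in none and is too close to call in 6; this pair is one of those counted.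

When a further pair of the class is taken up, the gap at B3LYP/def2-SVP carries over to B3LYP-D3(BJ)/def2-SVP as it is, within 0.6 kcal/mol in eight cases of ten; a single barrier moves further, though by less than twice as much: 0.7 kcal/mol in the median against 0.4 kcal/mol; what is counted is what the change of level does to a pair's gap, not the error of either level.

This pair's own move of the gap, 0.5 kcal/mol, lies within the 0.6 kcal/mol that covers eight cases of ten; the phenyl member has the lower barrier at B3LYP/def2-SVP and at B3LYP-D3(BJ)/def2-SVP alike: the order holds.

How often such an estimate holds was counted on some computed cases of the class; for further cases it may hold less often.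

B3LYP-D3(BJ)/def2-SVP puts the barriers too low: on the same geometries ωB97M-V/def2-TZVP gives 19.9 kcal/mol for the dimethoxymethyl member and 15.5 kcal/mol for the phenyl member.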